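On seeing `COC(=O)[C:7]1=[CH:9][C@@H:6]2[C@](C)(C(F)(F)F)C[C@H:5]1[O:3][C:1]2=O>>COC(=O)[C:7]1=[CH:5]C[C@@](C)(C(F)(F)F)[CH:6]=[CH:9]1.O=[C:1]=[O:3]`, the forecaster reasoned that the bridge of C1 and O3 would leave as carbon dioxide. As drawn, from left to right, this step is a retro-Diels-Alder loss of carbon dioxide from the bicyclic adduct of a 2-pyrone and an alkene. On the drawing, the two bonds that break are C5-O3 and C6-C1. C9-C7 drops to a single bond, C6-C9 and C7-C5 each rise to a double bond, and O3-C1 rises to a double bond in the departing carbon dioxide. The six-membered ring that stays behind carries the ester group on C7, and the carbon next to C6 bears a methyl group and a trifluoromethyl group.

The forecaster judged that the barrier would come from the cost of stretching two single bonds at once. It reasoned that growing conjugation should pay back part of that cost. The ester group on C7 should lower the bill somewhat because the new C7-C5 double bond would sit next to it.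

The two bonds were thought to part out of step. The polar C5-O3 bond should lengthen readily because O3 would already belong to a carboxyl unit, and charge could spread onto the carbonyl oxygen. The forecaster expected C6-C1 to be stiffer and to trail behind. The forecaster expected C6-C1 to be the longer distance at the transition state because a carbon-carbon bond would start out longer. The new double bonds should be only partly formed there. With both bonds partly stretched and the carbon dioxide unit only partly straightened, the transition state should sit at the midpoint of the path.

Now the height of the climb. The level is ωB97M-V/def2-TZVP//B3LYP-D3(BJ)/def2-SVP in the gas phase and the energies are given in electronic energy, unless something else is named; a barrier is counted from the reactant at its lowest located minimum. For this loss of carbon dioxide the calculation finds a 37.5 kcal/mol barrier in electronic energy above the reactant at its lowest located minimum at ωB97M-V/def2-TZVP//B3LYP-D3(BJ)/def2-SVP in the gas phase. The blind forecast of 30.0 kcal/mol for the barrier in electronic energy above the reactant at its lowest located minimum at ωB97M-V/def2-TZVP//B3LYP-D3(BJ)/def2-SVP in the gas phase was 7.5 kcal/mol too low. The step as a whole comes to a reaction energy of -2.9 kcal/mol in electronic energy between the separate, relaxed molecules of the two sides at ωB97M-V/def2-TZVP//B3LYP-D3(BJ)/def2-SVP in the gas phase.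

The geometry comes next. The transition state has a single imaginary frequency of 518i cm-1. C6-C1 makes up 63% of the stretching of the two breaking bonds in the imaginary mode, and C5-O3 makes up 37% of the stretching of the two breaking bonds in the imaginary mode. The bridge starts out with C6-C1 measuring 1.53 Å at the reactant end of the path and C5-O3 measuring 1.45 Å. The optimised structure at the top has C6-C1 measuring 1.82 Å at the transition state. The forecast of 2.28 Å for C6-C1 was 0.46 Å too long. The other bridge bond comes in with C5-O3 measuring 2.16 Å. The forecast of 2.05 Å for C5-O3 was 0.11 Å too short, which counts as a hit.

Then there are the bonds themselves. By bond order is meant the Wiberg bond order in the IAO basis, by charge the IAO charge, at B3LYP-D3(BJ)/def2-SVP. The two breaking bonds show C6-C1 with a bond order of 0.56 at the transition state and C5-O3 with a bond order of 0.27. The bonds headed for double bonds show C6-C9 with a bond order of 1.30, C7-C5 with a bond order of 1.38 and O3-C1 with a bond order of 1.52. The ring bond headed for a single bond shows C9-C7 with a bond order of 1.38. As for the sequence, along the path C5-O3 changes before C6-C1, and the path has a single stage. On the progress of the two bridge bonds, C6-C1 has covered 40% of the way to its product bond order at the transition state, and C5-O3 has covered 70% of the way to its product bond order. On average the two breaking bonds stand at 55% of their change in bond order, with a synchronicity of 0.73 at the transition state. That leaves the place of the top along the path. The blind forecast that the transition state would be central holds: the transition state is central.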